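Bonds to make and bonds to break: that is your task with `CC[C:8](C)(C)[c:6]1[n:1][o:3][c:9](=O)[o:5]1>>CC[C:8](C)(C)[N:1]=[C:6]=[O:5].O=[C:9]=[O:3]`.

As drawn, from left to right, this step is a loss of carbon dioxide from a dioxazolone to an isocyanate (the Lossen type).

Which molecules do you have? On the left stands one, `CCC(C)(C)c1noc(=O)o1`, a five-membered ring with a branched five-carbon group on it. On the right stand two, the isocyanate `CCC(C)(C)N=C=O` and carbon dioxide `O=C=O`. No atom on either side carries a formal charge.

Which bond is new on the product side? One: C8-N1 forms. Which bonds are gone? Three: C8-C6 breaks, N1-O3 breaks and C9-O5 breaks. Cutting those two ring bonds, N1-O3 and C9-O5, opens the ring and divides its atoms into two sets.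

What sits at the reacting atoms? C8 bears an ethyl group and two methyl groups, and its fourth neighbour is C6 on the left and N1 on the right. C9 bears a carbonyl oxygen on the left, and no ring atom bears a hydrogen.

Where do the ring atoms end up? O3 and C9 belong to carbon dioxide on the right, where O3-C9 rises to a double bond beside the carbonyl oxygen of C9. N1, C6 and O5 make up the isocyanate chain, where C6-O5 rises to a double bond.

Each reaction energy is the difference between the separate, relaxed molecules of the two sides: what the product side has, less what the reactant side has; the class is one in which one molecule becomes two; a single level serves throughout, B3LYP-D3(BJ)/def2-SVP in the gas phase, for geometries and harmonic frequencies too. A correction of -2.6 kcal/mol leads from this step's reaction energy of -41.2 kcal/mol in electronic energy to -43.8 kcal/mol with zero-point energy. The correction is a change in zero-point energy, the energy that every vibration keeps even at absolute zero: one molecule ends as two, so some vibrations have turned into free motion, and the product side holds less zero-point energy. Over 8,144 computed steps of every class in which one molecule becomes two (up to 24 non-hydrogen atoms), the corrections centre on a median of -3.8 kcal/mol, with four in five between -5.0 kcal/mol and -2.4 kcal/mol; for a step whose class is not counted, that gives: electronic reaction energy less 3.8 kcal/mol, margin 1.4 kcal/mol. In this one class 256 steps are counted: median correction -2.6 kcal/mol, four fifths of them between -2.8 kcal/mol and -2.5 kcal/mol; the step told here stands inside that range. The class's rule gives a further step's reaction energy with zero-point energy as its electronic reaction energy less 2.6 kcal/mol, give or take 0.2 kcal/mol (how far that range reaches from its median); both margins are on the correction between the two kinds of energy, neither on the level's own error. For this step the count of molecules alone leads to -45.0 kcal/mol, the calculation to -43.8 kcal/mol: a gap of 1.2 kcal/mol, inside the count's margin of 1.4 kcal/mol. The class's rule on this step: -41.2 kcal/mol less 2.6 kcal/mol gives -43.8 kcal/mol, which is the computed value to the tenth; on this step the class's rule is the closer of the two.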